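The forecaster saw the two structures, the bonds that change, the level and the medium. It saw no energy, no distance and no charge from the calculation. What can anyone read off the drawing? Partner A is `[NH:2]=[NH+:4][NH-:8]`, which bears N2, N4 and N8, and partner B is `[CH2:5]=[CH:7]OC`, which bears C5 and C7. In partner A, N2 is double-bonded to N4, N4 carries the positive charge and N8 the negative one. In partner B a methoxy group stands on C7, and C5 is the methylene end of the double bond. N2-C5 and N8-C7 form, while N2-N4 and C5-C7 each drop to a single bond. The drawn product is a five-membered ring of C7, N8, N4, N2 and C5.

From there the forecaster had to reason. The forecaster reasoned that the methoxy group would raise the electron density of the double bond and concentrate it on C5. It reasoned that partner A would be the electron-poor side and that electrons would flow mainly from partner B into it. The forecaster judged N2 to be the nitrogen best placed to accept that flow. The forecaster expected N2-C5 to be clearly the shorter forming bond at the transition state. N8-C7 was expected to stay much longer, because C7 would bear developing positive character. The forecaster argued that the methoxy group would offset part of the intrinsic barrier and that bringing two molecules together would add a cost in free energy. The forecaster concluded that both forming bonds would still be long at the transition state and that it would lie early on the path.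

What has to be known first? The number of stages between the partners and the ring has to be settled before any saddle point means much. The path runs in one stage. The saddle point in question is the endo one, with the reacting atoms in a ring of five.

Then the geometry, one bond at a time. The optimised structure has an N2-C5 distance of 2.08 Å at the transition state. The forecast of 2.08 Å for N2-C5 is exactly the calculated value and counts as a hit. The second new bond needs the same check. At the saddle point the calculation has an N8-C7 distance of 2.17 Å. The forecast of 2.45 Å for N8-C7 is 0.28 Å longer than the calculated value. For scale, the closed ring has an N2-C5 distance of 1.46 Å at the product end of the path and an N8-C7 distance of 1.47 Å.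

A distance alone does not say how much bond stands there, so a second measure is needed. For what follows, bond orders are Wiberg bond orders in the IAO basis and charges are IAO charges, at B3LYP-D3(BJ)/def2-SVP. The two new bonds carry a bond order of 0.44 for N2-C5 at the transition state and a bond order of 0.37 for N8-C7. The three bonds inside the partners carry a bond order of 1.29 for N2-N4, a bond order of 1.46 for C5-C7 and a bond order of 1.29 for N4-N8. Measured against the finished ring, N2-C5 has made 44% of its change in bond order. In the same way, N8-C7 has made 37% of its change in bond order. The two forming bonds have made 40% of their change in bond order on average. The calculation also assigns the pair a synchronicity of 0.92 at the transition state.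

Where, then, does the saddle point stand on the path? The blind forecast that the transition state would be early does not hold: the transition state is central.

What remains is the energy, and every energy needs a stated convention. Barriers are counted from the separated molecules; unless something else is named they are given in free energy (harmonic, 1 M), in the gas phase, at B3LYP-D3(BJ)/def2-TZVP//B3LYP-D3(BJ)/def2-SVP. What does it cost to bend each molecule into its saddle-point shape? The first cost is 17.9 kcal/mol of electronic energy to distort partner A into its transition-state shape at B3LYP-D3(BJ)/def2-SVP in the gas phase. The second is 12.0 kcal/mol of electronic energy to distort partner B into its transition-state shape at B3LYP-D3(BJ)/def2-SVP in the gas phase. What do the bent partners offer each other? Between them stands an electronic interaction energy of -16.5 kcal/mol between the two distorted partners at the transition state at B3LYP-D3(BJ)/def2-SVP in the gas phase. Which pair of frontier orbitals lies closer in energy? Here the gap from the HOMO of partner B to the LUMO of partner A at B3LYP-D3(BJ)/def2-SVP, 5.3 eV, is smaller than the gap from the HOMO of partner A to the LUMO of partner B at B3LYP-D3(BJ)/def2-SVP, 7.1 eV. How high is the saddle point before any thermal terms enter? The calculation reports a barrier in electronic energy above the separated molecules at B3LYP-D3(BJ)/def2-SVP in the gas phase that comes to 13.3 kcal/mol. Is the ring worth reaching at all? The two sides of the step differ by a reaction energy of -13.0 kcal/mol in free energy (harmonic, 1 M) between the separate, relaxed molecules of the two sides at B3LYP-D3(BJ)/def2-TZVP//B3LYP-D3(BJ)/def2-SVP in the gas phase.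

Does a surrounding medium alter the climb? Each model has to be asked in turn. Going from the gas phase to a conductor-like polarizable continuum model of acetonitrile at B3LYP-D3(BJ)/def2-SVP, in electronic energy, raises the barrier, counted from the separated molecules, by 3.5 kcal/mol. Going from the gas phase to the SMD (solvation model based on density) continuum model of acetonitrile at B3LYP-D3(BJ)/def2-SVP, in electronic energy, raises the barrier, counted from the separated molecules, by 2.2 kcal/mol. Going from the gas phase to a conductor-like polarizable continuum model of toluene at B3LYP-D3(BJ)/def2-SVP, in electronic energy, raises the barrier, counted from the separated molecules, by 2.0 kcal/mol. Going from the gas phase to the SMD (solvation model based on density) continuum model of toluene at B3LYP-D3(BJ)/def2-SVP, in electronic energy, moves the barrier, counted from the separated molecules, by 0.3 kcal/mol, which counts as about the same.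

One question is left: how much does the free-energy barrier depend on the functional and basis set? With the saddle point and the minima on both sides kept as optimised at B3LYP-D3(BJ)/def2-SVP, the barrier in free energy (harmonic, 1 M) above the separated molecules in the gas phase comes to 24.4 kcal/mol at B3LYP-D3(BJ)/def2-SVP, 26.5 kcal/mol at M06-2X/6-311+G(d,p), 29.2 kcal/mol at ωB97X-D/6-311+G(d,p), 27.5 kcal/mol at ωB97X-D/def2-SVP and 28.1 kcal/mol at B3LYP-D3(BJ)/def2-TZVP. The blind forecast of 26.0 kcal/mol for the barrier in free energy (harmonic, 1 M) above the separated molecules at B3LYP-D3(BJ)/def2-TZVP//B3LYP-D3(BJ)/def2-SVP in the gas phase lies 2.1 kcal/mol under the calculated value. For steps much like this one the more reliable ωB97M-V/def2-TZVP puts the reaction energy about 11 kcal/mol lower than B3LYP-D3(BJ)/def2-TZVP does, which would make it about -24 kcal/mol in free energy for this step.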